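`F[C:10]([CH:8]=[CH2:6])=[CH2:4].C[N:7](C)/[CH:2]=[CH:3]/C=O`

Two carbon-carbon bonds have to be made here: C6-C3 forms and C4-C2 forms. No bond is broken outright. The diene `F[C:10]([CH:8]=[CH2:6])=[CH2:4]` carries its fluorine on C10, between the C10-C4 double bond and the C6-C8 double bond. The partner `C[N:7](C)/[CH:2]=[CH:3]/C=O` has a dimethylamino group on C2 and an aldehyde group on C3, placed trans across the C3-C2 double bond. As the new bonds close, C6-C8 drops to a single bond, C10-C4 drops to a single bond, and C3-C2 drops to a single bond. C8-C10 rises to a double bond. The result is `C[N:7](C)[C@H:2]1[CH2:4][C:10](F)=[CH:8][CH2:6][C@@H:3]1C=O`, a six-membered carbocycle with the fluorine on its one remaining double bond and with the amino and aldehyde groups on neighbouring ring carbons.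

At the saddle point, six of the labelled atoms make up the ring of reacting atoms, the diene is s-cis, and the approach is endo. N7 stands outside that ring, attached to C2.

What I want to know as somebody who reads such barriers in papers: how high is the climb to this saddle point, and how does the answer depend on the level named next to it? The convention needs stating once: unless something else is named, an energy here is an electronic energy at B3LYP-D3(BJ)/def2-SVP in the gas phase, and a barrier is counted from the separated molecules. The saddle point and the minima on both sides were optimised at that level, and every other level is a single point on those structures.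

At the level of the geometries, the climb comes out as a 21.0 kcal/mol barrier in electronic energy above the separated molecules at B3LYP-D3(BJ)/def2-SVP in the gas phase. The ring closure comes with a -28.4 kcal/mol reaction energy in electronic energy between the separate, relaxed molecules of the two sides at B3LYP-D3(BJ)/def2-SVP in the gas phase.

What does the parent level without the correction term say? It yields a 32.6 kcal/mol barrier in electronic energy above the separated molecules at B3LYP/def2-SVP//B3LYP-D3(BJ)/def2-SVP in the gas phase. As a difference, set against B3LYP-D3(BJ)/def2-SVP, B3LYP/def2-SVP//B3LYP-D3(BJ)/def2-SVP raises the barrier, counted from the separated molecules, by 11.5 kcal/mol, both in electronic energy in the gas phase. Its value for the whole step is a -18.8 kcal/mol reaction energy in electronic energy between the separate, relaxed molecules of the two sides at B3LYP/def2-SVP//B3LYP-D3(BJ)/def2-SVP in the gas phase.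

Next in the same basis set stands a 24.5 kcal/mol barrier in electronic energy above the separated molecules at ωB97X-D/def2-SVP//B3LYP-D3(BJ)/def2-SVP in the gas phase. Here, set against B3LYP-D3(BJ)/def2-SVP, ωB97X-D/def2-SVP//B3LYP-D3(BJ)/def2-SVP raises the barrier, counted from the separated molecules, by 3.5 kcal/mol, both in electronic energy in the gas phase. The product side is reached with a -37.2 kcal/mol reaction energy in electronic energy between the separate, relaxed molecules of the two sides at ωB97X-D/def2-SVP//B3LYP-D3(BJ)/def2-SVP in the gas phase.

Now the two levels with the other basis set. One of them returns a 21.8 kcal/mol barrier in electronic energy above the separated molecules at PBE0-D3(BJ)/def2-TZVP//B3LYP-D3(BJ)/def2-SVP in the gas phase. For this one, set against B3LYP-D3(BJ)/def2-SVP, PBE0-D3(BJ)/def2-TZVP//B3LYP-D3(BJ)/def2-SVP moves the barrier, counted from the separated molecules, by 0.7 kcal/mol, which counts as about the same, both in electronic energy in the gas phase. Its step energy is a -33.2 kcal/mol reaction energy in electronic energy between the separate, relaxed molecules of the two sides at PBE0-D3(BJ)/def2-TZVP//B3LYP-D3(BJ)/def2-SVP in the gas phase.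

The remaining level has a 26.8 kcal/mol barrier in electronic energy above the separated molecules at ωB97M-V/def2-TZVP//B3LYP-D3(BJ)/def2-SVP in the gas phase. The step itself is assigned a -33.1 kcal/mol reaction energy in electronic energy between the separate, relaxed molecules of the two sides at ωB97M-V/def2-TZVP//B3LYP-D3(BJ)/def2-SVP in the gas phase. And for the climb, set against B3LYP-D3(BJ)/def2-SVP, ωB97M-V/def2-TZVP//B3LYP-D3(BJ)/def2-SVP raises the barrier, counted from the separated molecules, by 5.7 kcal/mol, both in electronic energy in the gas phase.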